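Let us read what is drawn before anything else. The reactant `[H]/N=[CH:4]/[O:9][CH2:3][CH2:5][C:6]#[N:2]` is a chain. C4 is a formimidoyl carbon: it carries a hydrogen, a double bond to an imine nitrogen and a single bond to O9. O9 is bonded to the methylene C3, C3 to the methylene C5, and C5 carries the cyano group, C6 triply bonded to N2. On the product side we have `N=[CH:4][N:2]=[C:6]=[CH2:5]` and `[O:9]=[CH2:3]`. Comparing the two drawings, C4-N2 forms, C4-O9 breaks and C3-C5 breaks. In the drawings O9-C3 rises to a double bond, C5-C6 rises to a double bond, and the triple bond C6-N2 drops to a double bond. The reacting atoms C4, O9, C3, C5, C6 and N2 make a ring of six atoms at the transition state.

What would one say from the structures alone? The forecaster reasoned that the linear cyano group would have to bend strongly for N2 to reach C4 inside that ring. It reasoned that this bending should be costly and that the nitrile nitrogen should be a weak nucleophile. The forecaster also judged that the products should lie well above the reactant, so it expected a high barrier. The forecaster argued that C3-C5 would have to be substantially broken before N2 could attack C4, so that bond was expected to be strongly stretched. The forecaster thought the C4-N2 contact would still be long, so it expected C3-C5 to be further along than C4-N2 at the saddle point.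

The energies at B97-D3/def2-mSVP are electronic energies in the gas phase, each side as the set optimised it, the molecules of a side together as one complex: the energies and the saddle point come from the data set of Grambow, Pattanaik and Green, which checked that the motion of the imaginary mode fits the bonds that change and reports no path followed down from the saddle point. Ours, at B3LYP-D3(BJ)/def2-SVP on the set's geometries, are the bond orders (Wiberg, IAO basis), the IAO charges and any energy named at that level.

Now we look at the geometry of the saddle point, where the optimised structure has 1.74 Å for C4-N2 and 1.95 Å for C4-O9 and 2.00 Å for C3-C5 at the transition state. For the new bond, the forecast of 1.95 Å for C4-N2 is 0.21 Å longer than the calculated value. The forecast of 2.20 Å for C3-C5 is 0.20 Å longer than the calculated value. For scale, the breaking bonds show C4-O9 at 1.36 Å in the reactant and C3-C5 at 1.54 Å, and the new one shows C4-N2 at 1.41 Å in the products' complex.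

How far has each bond come? In shares of bond order, C4-N2 has made 55% of its change in bond order at the transition state, and C3-C5 has made 51% of its change in bond order. Setting these two side by side: the blind forecast that C3-C5 would be further along than C4-N2 at the transition state does not hold: at the transition state, C4-N2 and C3-C5 are about equally far along. The third bond is the carbon-oxygen one, and C4-O9 has made 69% of its change in bond order at the transition state. Against the carbon-carbon bond, C4-O9 is further along than C3-C5 at the transition state. Over the whole ring, on average the three forming and breaking bonds stand at 58% of their change in bond order at the transition state, and the transition state is central.

How high is it, then? The calculation finds a barrier above the reactant that comes to 67.8 kcal/mol. On that height, the blind forecast of 72.0 kcal/mol for the barrier lies 4.2 kcal/mol over the calculated value. Between the two sides we have a 39.4 kcal/mol reaction energy. The way back faces a reverse barrier of 28.4 kcal/mol above the products' complex.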